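`Fc1cc(F)cc(-[c:8]2nc[cH:5][n:9][n:7]2)c1.FC(F)C[C:2]#[CH:1]`

Two bonds have to be made, C8-C2 and C5-C1, and two have to be broken, C8-N7 and N9-C5, in this reaction: `Fc1cc(F)cc(-[c:8]2nc[cH:5][n:9][n:7]2)c1.FC(F)C[C:2]#[CH:1]>>Fc1cc(F)cc(-[c:8]2nc[cH:5][cH:1][c:2]2CC(F)F)c1.[N:9]#[N:7]`.

As drawn, from left to right, this step is a Diels-Alder reaction of a triazine or pyridazine with an alkyne in which dinitrogen leaves in the same kinetic step. From the saddle point the path followed at this level leads down to the aromatic ring and dinitrogen and passes the bicyclic adduct's geometry without stopping at a minimum.

What are the two molecules? The triazine is a six-membered ring of three nitrogens and three carbons, and its carbon C8 carries a phenyl ring with two fluorines, each meta to the bond to C8. The alkyne has a terminal carbon, C1, that carries a hydrogen; its other alkyne carbon, C2, carries a methylene group bonded to a carbon with two fluorines and a hydrogen.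

Where do the reacting atoms stand in the triazine ring? C8 lies between N7 and the unlabelled ring nitrogen. C5 carries a hydrogen and lies between N9 and an unlabelled ring carbon with a hydrogen of its own. N7 and N9 are bonded to each other, and C8 and C5 stand opposite each other across the ring.

What comes out? N7 and N9 leave as dinitrogen, drawn with a triple bond between them. C2-C1, a triple bond in the alkyne, is a ring bond in the product, a pyridine. Its ring runs from C8 through C2, C1 and C5 to the unlabelled carbon and then the one nitrogen, which is bonded to C8. The fluorinated chain on C2 stands next to the phenyl ring on C8.

Barriers are heights above the separated molecules; the geometries are those optimised in the gas phase, and a solvent model enters by single-point energies on them; one level serves throughout, B3LYP-D3(BJ)/def2-SVP, and the energies are electronic. In a conductor-like polarizable continuum model of acetonitrile this step's barrier is 19.5 kcal/mol; in the SMD (solvation model based on density) continuum model of acetonitrile it is 20.6 kcal/mol, a shift of +1.1 kcal/mol with the change of model. Across the 208 steps counted in this class, this change of model moves the barrier by +0.9 kcal/mol in the median; +0.4 kcal/mol to +1.4 kcal/mol covers eight of ten steps; this step, itself counted, lies within that span. As for a further step of this class, the estimate of the barrier in the SMD model of acetonitrile is the value in the conductor-like model of acetonitrile plus 0.9 kcal/mol, plus or minus 0.5 kcal/mol (so far does the span reach from its median); the margin speaks of the shift alone and leaves open whether either model is right; with 0.5 kcal/mol of margin on 0.9 kcal/mol, eight cases of ten share the sign of the shift, while its size runs from +0.4 kcal/mol to +1.4 kcal/mol. With this step's own numbers the rule reads 19.5 kcal/mol plus 0.9 kcal/mol, or 20.4 kcal/mol; computed in the SMD model of acetonitrile, the barrier is 20.6 kcal/mol, a distance of 0.2 kcal/mol, inside the margin; the barrier in the conductor-like model of acetonitrile, left as it is, lies 1.1 kcal/mol from the value computed in the SMD model of acetonitrile.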